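`C[Si](C)(C)[CH:3]=[C:2]=O.CC(C)=[C:1]=[O:9]`

Two bonds have to be made, C3-C1 and C2-O9, and C3-C2 and C1-O9 each drop to a single bond in this reaction: `C[Si](C)(C)[CH:3]=[C:2]=O.CC(C)=[C:1]=[O:9]>>CC(C)=[C:1]1[C@H:3]([Si](C)(C)C)[C:2](=O)[O:9]1`. As drawn, from left to right, this step is a [2+2] cycloaddition of two ketenes to a 4-alkylidene beta-lactone (the diketene type).

What are the two molecules? Take `C[Si](C)(C)[CH:3]=[C:2]=O`: this is trimethylsilylketene. Its chain runs from C3 through C2 to an oxygen atom, with a double bond on either side of C2. C3 carries a hydrogen and the trimethylsilyl group, and C2 carries no substituent at all. Now look at `CC(C)=[C:1]=[O:9]`, which is dimethylketene. Here C1 stands between O9 and a carbon with two methyl groups, and it is double-bonded to both.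

Which bond does each molecule put into the reaction? The silylketene gives its carbon-carbon double bond, C3-C2, and dimethylketene gives its carbon-oxygen double bond, C1-O9. Does any bond break outright? As drawn, none does: the atoms of both of those bonds stay linked. The double bond from C1 to the carbon with the two methyl groups stays as drawn, and so does the double bond from C2 to its oxygen.

What is new in `CC(C)=[C:1]1[O:9][C:2](=O)[C@H:3]1[Si](C)(C)C`? It has a four-membered ring of C1, C3, C2 and O9. C1 now bears O9 and C3 in the ring, with its double bond to the dimethyl-substituted carbon outside it. C2 bears O9 and its carbonyl oxygen. C3 bears the hydrogen and the trimethylsilyl group, and it is drawn as a stereocentre of one configuration.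

Barriers from the separated molecules, in electronic energy, in the gas phase, on geometries optimised at B3LYP-D3(BJ)/def2-SVP. This step's barrier is 26.4 kcal/mol at B3LYP/def2-SVP and 17.2 kcal/mol at B3LYP-D3(BJ)/def2-SVP: it moves by -9.2 kcal/mol. That move has a median of -6.1 kcal/mol in its class (266 steps computed alike) and runs from -7.6 kcal/mol to -4.8 kcal/mol in eight of ten: this step lies under the lower end of that span. In eight of ten or more of these steps the class's median, added to the barrier at B3LYP/def2-SVP, gave the barrier at B3LYP-D3(BJ)/def2-SVP to within 1.5 kcal/mol: on a next step of the class computed alike allow for that much. For this step the sum did not come within the allowance: 20.3 kcal/mol, 3.1 kcal/mol from its barrier at B3LYP-D3(BJ)/def2-SVP.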